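`O=[S:3]1(=O)[CH2:6][CH:5]=[CH:1][C:8](F)=[CH:7][CH2:2]1`

The sulfonyl sulfur S3 is flanked by two methylene carbons, C2 and C6, which are bonded in turn to the alkene carbons C7 and C5, and a fluorine sits on C8, the alkene partner of C7, in the reaction as drawn: `O=[S:3]1(=O)[CH2:6][CH:5]=[CH:1][C:8](F)=[CH:7][CH2:2]1>>O=[S:3]=O.F/[C:8](=[CH:1]/[CH:5]=[CH2:6])[CH:7]=[CH2:2]`.

The step drawn here, read from left to right, is a cheletropic loss of sulfur dioxide from a 2,7-dihydrothiepine 1,1-dioxide to a hexa-1,3,5-triene whose middle double bond is cis along the chain.

The reactant is a single molecule, a seven-membered ring of six carbons and one sulfur. Apart from S3, C2 and C6 each carry two hydrogens and one carbon neighbour. C8 lies two bonds from C2 and three bonds from C6, and the two carbon-sulfur bonds are therefore inequivalent as drawn. The product side holds two separate molecules: sulfur dioxide, built around S3, and an open-chain fluorinated triene whose six carbons run C6, C5, C1, C8, C7, C2. C6-S3 breaks and C2-S3 breaks, and no new bond joins atoms that were unbonded in the reactant. C6-C5, C7-C2 and C1-C8 each rise to a double bond, while C5-C1 and C8-C7 each drop to a single bond. C2 and C6 are the two methylene ends of the chain, and C8 stands in its middle double bond.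

The comparison is of electronic energies in the gas phase; the geometries come from B3LYP-D3(BJ)/def2-SVP and stay the same at both levels; a reaction energy is the difference between the separate, relaxed molecules of the two sides.

The reaction energy of this step is 0.3 kcal/mol at B3LYP/def2-SVP, 9.4 kcal/mol at B3LYP-D3(BJ)/def2-SVP, a shift of +9.1 kcal/mol.

Among the 137 steps counted for this class, the shift has its median at +8.9 kcal/mol; +8.4 kcal/mol to +9.9 kcal/mol holds eight of ten; among those counted, this step lies inside that span.

As to a further step of the class, its reaction energy at B3LYP/def2-SVP plus 8.9 kcal/mol stands for the one at B3LYP-D3(BJ)/def2-SVP, allowing 1.0 kcal/mol, that span's farthest reach from its median; such a margin covers the move from one level to the other and says nothing of the error left at the second.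

For this step the rule yields 0.3 kcal/mol plus 8.9 kcal/mol, that is 9.2 kcal/mol, against 9.4 kcal/mol at B3LYP-D3(BJ)/def2-SVP, a gap of 0.2 kcal/mol, inside the margin. B3LYP-D3(BJ)/def2-SVP puts this step's reaction energy too low: on the same geometries ωB97M-V/def2-TZVP gives +18.2 kcal/mol.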